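Here is the problem as it is set. Take the step `C[C-:8]=[N+:6]=[N:2][CH:1]1O[CH2:7]1>>C[C:8]1=[N:6][N:2]=[CH:1]O[CH2:7]1`, in which a single molecule turns into a single ring-expanded product. How high is the barrier, and where does the transition state sit between the two sides? The convention for the answer is this: barriers are counted from the reactant as the data set optimised it on its own; unless something else is named they are given in electronic energy, in the gas phase, at B3LYP-D3/TZVP. The energies are the RGD1 data set's own, at B3LYP-D3/TZVP; the set assigned the saddle point to this reaction with a trained classifier and reports no path followed from it at a DFT level; bond orders and charges are ours, at B3LYP-D3(BJ)/def2-SVP on the data set's geometries.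

Now look at the drawn structures with me. The reactant `C[C-:8]=[N+:6]=[N:2][CH:1]1[CH2:7]O1` holds a three-membered ring made of C1, C7 and an oxygen. C1 carries a chain of N2, N6 and C8, and C8 bears a methyl group and a formal negative charge, while N6 bears the formal positive charge. The product `C[C:8]1=[N:6][N:2]=[CH:1]O[CH2:7]1` is a six-membered ring with no formal charges. Which bonds must change? C7-C8 forms. C7-C1 breaks. The two carbon-oxygen bonds are drawn alike on both sides. You can also count the reacting atoms: C7, C1, N2, N6 and C8 make a ring of five at the transition state.

What would you expect from the structures alone? The forecaster pictured a displacement at C7, in which the formally anionic C8 would attack while C1 would depart and be stabilised through its bond to N2. It reasoned that opening the small ring and cancelling the two formal charges should help the step. It thought that the product would gain further from its two conjugated carbon-nitrogen double bonds. Against that, the forecaster argued that C7 would have to bridge C1 and C8 in a tight and poorly aligned arrangement. Weighing the two sides, the forecaster expected a barrier that would be neither trivial nor prohibitive. The forecaster reasoned that a step releasing so much energy should have an early transition state, so it expected the breaking bond to be only partly stretched and the forming bond to be still long.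

How much energy does the step release? The calculation gives a reaction energy of -48.6 kcal/mol in electronic energy at B3LYP-D3/TZVP in the gas phase (between the molecules of the two sides, each as the data set optimised it on its own). How high is the climb? The calculation gives a 40.1 kcal/mol barrier in electronic energy at B3LYP-D3/TZVP in the gas phase (above the reactant as the data set optimised it on its own). On the height, the blind forecast of 27.0 kcal/mol for the barrier in electronic energy at B3LYP-D3/TZVP in the gas phase (above the reactant as the data set optimised it on its own) came out 13.1 kcal/mol too low. For the way back the calculation gives an 88.8 kcal/mol reverse barrier in electronic energy at B3LYP-D3/TZVP in the gas phase (above the product as the data set optimised it on its own).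

Now the geometry of the saddle point. The calculation places C7-C8 at 2.38 Å and C7-C1 at 1.79 Å at the transition state. On the forming bond, the forecast of 2.25 Å for C7-C8 came out 0.13 Å too short, which counts as a hit. On the breaking bond, the forecast of 1.95 Å for C7-C1 came out 0.16 Å too long.

How far have the bonds changed? One word on terms: by bond order is meant the Wiberg bond order in the IAO basis, by charge the IAO charge, at B3LYP-D3(BJ)/def2-SVP on the data set's geometries. The calculation finds a bond order of 0.33 for C7-C8 at the transition state and a bond order of 0.57 for C7-C1. On average the two forming and breaking bonds stand at 36% of their change in bond order. What of the nitrogen chain? There the calculation gives a bond order of 2.06 for C8-N6, a bond order of 1.36 for C1-N2 and a bond order of 1.33 for N6-N2. On the position, the saddle point is early.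

In short: a barrier of 40.1 kcal/mol in electronic energy at B3LYP-D3/TZVP in the gas phase (above the reactant as the data set optimised it on its own); an early transition state.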